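Two structures, one arrow: `O=[C:2]=[CH:5]/[CH:1]=[C:8](/Cc1ccccc1)[CH:9]=[CH2:3]>>O=[C:2]1[CH2:3][CH:9]=[C:8](Cc2ccccc2)[CH:1]=[CH:5]1`. The forecaster's first thought on seeing them was that no bond would need to break and that the pi system would simply reorganize. The step drawn here, read from left to right, is a six-electron ring closure of a dienylketene to a cyclohexa-2,4-dienone.

I read the chain atom by atom before I go further. C2 carries the oxygen. C2 is joined to C5, C5 to C1, C1 to C8, C8 to C9, and C9 to C3. C3 is a methylene end. The benzyl group stands on C8. I commit to the bookkeeping next. C2-C3 forms, and it is the only new bond. The oxygen stays on C2. C5-C1 rises to a double bond. C8-C9 rises to a double bond. C2-C5, C1-C8 and C9-C3 each drop to a single bond. That makes six bonds that change. The product carries a six-membered ring. Its one saturated ring carbon is C3.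

Now I follow the forecaster through these same atoms. The forecaster reasoned that the ketene end would let the ring close with little distortion of the chain. It reasoned that closure should be easy for that reason. The forecaster judged that the benzyl group on C8 would have only a small influence. It reasoned that the step should release a great deal of energy, since a cumulene and a diene would become a conjugated ring with a new sigma bond. The forecaster inferred that the transition state should then resemble the reactant. It pictured a chain that would only be beginning to bend into a ring. It expected the forming C2-C3 bond to be still long at that point. The forecaster concluded that the barrier should be low and the transition state early.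

Now I turn to the calculation. What follows is electronic energy at ωB97M-V/def2-TZVP on geometries from B3LYP-D3(BJ)/def2-SVP in the gas phase wherever nothing else is named, with each barrier counted from the minimum at the reactant end of the path. I start with the height of the pass. The ring closure faces a 10.9 kcal/mol barrier in electronic energy above the minimum at the reactant end of the path at ωB97M-V/def2-TZVP//B3LYP-D3(BJ)/def2-SVP in the gas phase. The blind forecast of 13.0 kcal/mol for the barrier in electronic energy above the minimum at the reactant end of the path at ωB97M-V/def2-TZVP//B3LYP-D3(BJ)/def2-SVP in the gas phase lies 2.1 kcal/mol over the calculated value. Then I go to the far end of the path. The ring lies at a reaction energy of -30.2 kcal/mol in electronic energy between the minima at the two ends of the path at ωB97M-V/def2-TZVP//B3LYP-D3(BJ)/def2-SVP in the gas phase.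

Now I go to the bonds. Charges are IAO charges and bond orders are Wiberg bond orders in the IAO basis, at B3LYP-D3(BJ)/def2-SVP. The optimised structure of the saddle point has C2-C3 measuring 2.19 Å at the transition state. The forecast of 2.22 Å for C2-C3 is 0.03 Å longer than the calculated value and counts as a hit. The closed ring has C2-C3 measuring 1.53 Å at the product end of the path. Back at the saddle point, the same bond shows a bond order of 0.29 for C2-C3 at the transition state. C2-C3 has covered 28% of the way to its product bond order. Two further bonds at the saddle point show a bond order of 1.28 for C5-C1 and a bond order of 1.24 for C8-C9. The remaining three bonds show a bond order of 1.45 for C2-C5, a bond order of 1.53 for C1-C8 and a bond order of 1.60 for C9-C3.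

Then I look at the two ends of the new bond. In the open chain I find 0.44 e on C2 at the reactant end of the path and -0.29 e on C3. At the saddle point the same atoms carry 0.39 e on C2 at the transition state and -0.33 e on C3.

Does the whole change run as one event? Along the path the bonds change in one stage. My last question is where the transition state sits on the path. The blind forecast that the transition state would be early holds: this is an early transition state.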